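In `Fc1ccccc1[C:1](=[O:2])/[CH:3]=[C:5](/C(F)(F)F)[O:6][SiH3:9]>>Fc1ccccc1/[C:1]([O:2][SiH3:9])=[CH:3]/[C:5](C(F)(F)F)=[O:6]`, the bond to be made is O2-Si9 and the bond to be broken is O6-Si9. The step drawn here, read from left to right, is a 1,5-shift of a silyl group between the two oxygens of a silyl enol ether of a 1,3-dicarbonyl compound.

The reactant `[O:2]=[C:1](/[CH:3]=[C:5](\[O:6][SiH3:9])C(F)(F)F)c1ccccc1F` contains a chain of five reacting atoms, O2, C1, C3, C5 and O6, and Si9 is attached at the O6 end. C1 is a ketone carbon: it is double-bonded to O2, singly bonded to C3, and bears a phenyl ring with a fluorine atom at the ortho position. C3 carries one hydrogen and is double-bonded to C5. C5 bears a trifluoromethyl group and is singly bonded to O6, the oxygen that links it to silicon. Si9 carries three hydrogens besides O6. In the reactant, O2 is bonded to C1 alone.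

The silicon changes its oxygen partner, and the four bonds of the chain change with it. C5-O6 rises to a double bond, and O2-C1 drops to a single bond. C3-C5 drops to a single bond, and C1-C3 rises to a double bond. The bonds to the phenyl ring, to the trifluoromethyl group and to the three hydrogens on Si9 stay as drawn.

The product `[O:6]=[C:5](/[CH:3]=[C:1](\[O:2][SiH3:9])c1ccccc1F)C(F)(F)F` is an isomer of the reactant. What is new in it is the O2-Si9 bond, the C1-C3 double bond and the C5-O6 double bond: C1 now bears the silylated oxygen O2 beside the fluorinated phenyl ring, and C5 is now the ketone carbon.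

On geometries from B3LYP-D3(BJ)/def2-SVP throughout: electronic energies in the gas phase, with barriers from the reactant at its lowest located minimum. This step's barrier reads 6.4 kcal/mol at B3LYP/def2-SVP and 6.1 kcal/mol at B3LYP-D3(BJ)/def2-SVP, a move by -0.3 kcal/mol. The class's own record, 96 steps computed alike: a median move of -0.3 kcal/mol, eight of ten from -0.8 kcal/mol to +0.4 kcal/mol: this step lies inside that span. The class's median move, -0.3 kcal/mol, is small: what counts on a next step of this class computed alike is the allowance: the barrier at B3LYP/def2-SVP with the median added came within 0.7 kcal/mol of the barrier at B3LYP-D3(BJ)/def2-SVP in eight of ten or more of these steps. For this step the sum is 6.1 kcal/mol and the barrier at B3LYP-D3(BJ)/def2-SVP 6.1 kcal/mol: 0.0 kcal/mol apart, within the allowance; without the median added the miss is 0.3 kcal/mol; this step is one of the 96 steps counted.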